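The azide in `N#CC[N:6]=[N+:4]=[N-:7].C[C:2](C1CCCC1)=[CH2:9]>>C[C@:2]1(C2CCCC2)[N:7]=[N:4][N:6](CC#N)[CH2:9]1` carries a cyanomethyl group on N6, at one end of its chain of three nitrogens, N6, N4 and N7, while N7 at the other end bears no substituent. The alkene has a methylene end, C9, and its other alkene carbon, C2, bears a methyl group and a cyclopentyl ring. As drawn, from left to right, this step is a 1,3-dipolar cycloaddition of an azide to an alkene. In the product as drawn, N6 is joined to C9 and N7 to C2, so two new bonds close a ring of five atoms that holds C2, N7, N4, N6 and C9. In the same drawing, C9-C2 drops to a single bond and N6-N4 drops to a single bond. C2 becomes a ring carbon with the methyl group and the cyclopentyl ring still attached.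

At the saddle point of this step, the reacting atoms form a ring of five atoms. That saddle point and the minima on both sides were optimised at B3LYP-D3(BJ)/def2-SVP in gas phase, and every other level named below is a single point on those geometries. How high does the barrier stand at the geometry's own level? By how much does the figure differ at each of the five other levels? And what reaction energy belongs to each of them? Unless something else is named, an energy here is an electronic energy at B3LYP-D3(BJ)/def2-SVP in the gas phase and a barrier is counted from the separated molecules.

The shifts come ahead of the barriers, and two levels that share a functional and differ in basis set open the series. In the calculation, with B3LYP-D3(BJ)/def2-SVP as the reference, B3LYP/6-31G(d)//B3LYP-D3(BJ)/def2-SVP gives a barrier, counted from the separated molecules, that is 6.8 kcal/mol higher, in electronic energy in the gas phase (this shift includes the effect of dropping the dispersion correction). For the second of this pair, with B3LYP-D3(BJ)/def2-SVP as the reference, B3LYP/def2-SVP//B3LYP-D3(BJ)/def2-SVP gives a barrier, counted from the separated molecules, that is 8.2 kcal/mol higher, in electronic energy in the gas phase. Next come two levels that share another functional, again with different basis sets. Computed for the first of them, with B3LYP-D3(BJ)/def2-SVP as the reference, M06-2X/6-311+G(d,p)//B3LYP-D3(BJ)/def2-SVP gives a barrier, counted from the separated molecules, that is 5.4 kcal/mol higher, in electronic energy in the gas phase. The second of them brings a shift of its own: with B3LYP-D3(BJ)/def2-SVP as the reference, M06-2X/def2-TZVP//B3LYP-D3(BJ)/def2-SVP gives a barrier, counted from the separated molecules, that is 9.1 kcal/mol higher, in electronic energy in the gas phase. One last level remains for this saddle point. Here, with B3LYP-D3(BJ)/def2-SVP as the reference, ωB97X-D/6-311+G(d,p)//B3LYP-D3(BJ)/def2-SVP gives a barrier, counted from the separated molecules, that is 5.4 kcal/mol higher, in electronic energy in the gas phase.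

Now the barriers themselves, in that order of levels, with the geometry's own level at the head. For this azide and this alkene, one set of structures, the saddle point and the minima on both sides as optimised at B3LYP-D3(BJ)/def2-SVP, gives a barrier in electronic energy above the separated molecules in the gas phase of 12.2 kcal/mol at B3LYP-D3(BJ)/def2-SVP, 19.0 kcal/mol at B3LYP/6-31G(d), 20.4 kcal/mol at B3LYP/def2-SVP, 17.6 kcal/mol at M06-2X/6-311+G(d,p), 21.3 kcal/mol at M06-2X/def2-TZVP and 17.6 kcal/mol at ωB97X-D/6-311+G(d,p).

The reaction energies remain, in the same order. The level of the optimisation assigns the step a -33.6 kcal/mol reaction energy between the separate, relaxed molecules of the two sides, in electronic energy at B3LYP-D3(BJ)/def2-SVP in the gas phase. The pair that opened the series begins with a -26.6 kcal/mol reaction energy between the separate, relaxed molecules of the two sides, in electronic energy at B3LYP/6-31G(d)//B3LYP-D3(BJ)/def2-SVP in the gas phase. Its second member gives a -24.8 kcal/mol reaction energy between the separate, relaxed molecules of the two sides, in electronic energy at B3LYP/def2-SVP//B3LYP-D3(BJ)/def2-SVP in the gas phase. The next pair begins with a -37.6 kcal/mol reaction energy between the separate, relaxed molecules of the two sides, in electronic energy at M06-2X/6-311+G(d,p)//B3LYP-D3(BJ)/def2-SVP in the gas phase. Its second member gives a -33.0 kcal/mol reaction energy between the separate, relaxed molecules of the two sides, in electronic energy at M06-2X/def2-TZVP//B3LYP-D3(BJ)/def2-SVP in the gas phase. The series ends with a -37.7 kcal/mol reaction energy between the separate, relaxed molecules of the two sides, in electronic energy at ωB97X-D/6-311+G(d,p)//B3LYP-D3(BJ)/def2-SVP in the gas phase.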